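Let us put `O=[C:4]1[CH2:8]/[C:2](=C/c2ncco2)[O:3]1` on the board and read what is drawn. There is a four-membered ring made of O3, C4, C8 and C2. C4 carries a carbonyl oxygen outside the ring and sits between the ring oxygen O3 and the methylene carbon C8. C2 is bonded to O3 and to C8, and it also holds an exocyclic double bond to a carbon that bears the oxazole ring.

Now the products, `O=[C:4]=[O:3]` and `[CH2:8]=[C:2]=Cc1ncco1`. To get there the ring has to come apart across two opposite edges. C8-C4 breaks, and O3-C2 breaks. What stays joined changes its character: C8-C2 rises to a double bond, which gives the allene its second cumulated double bond, and C4-O3 rises to a double bond, which completes carbon dioxide. The oxazole ring and the exocyclic double bond are drawn the same on both sides.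

So we have one step, two bonds cut, two fragments. What do we want to know? How high is the saddle point above the lactone? And how does that height depend on the level at which we evaluate it? We need a convention before any energy goes on the board: barriers are counted from the reactant at its lowest located minimum; unless something else is named they are given in electronic energy, in the gas phase, at B3LYP-D3(BJ)/def2-SVP.

For the climb itself, the calculation finds a 51.7 kcal/mol barrier in electronic energy above the reactant at its lowest located minimum at B3LYP-D3(BJ)/def2-SVP in the gas phase. For the balance of the step we write down a 0.7 kcal/mol reaction energy in electronic energy between the separate, relaxed molecules of the two sides at B3LYP-D3(BJ)/def2-SVP in the gas phase.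

We keep those structures and go through the other levels by name. We begin with the level that differs only by the missing dispersion term, where the single points give a 52.5 kcal/mol barrier in electronic energy above the reactant at its lowest located minimum at B3LYP/def2-SVP//B3LYP-D3(BJ)/def2-SVP in the gas phase. In the comparison, set against B3LYP-D3(BJ)/def2-SVP, B3LYP/def2-SVP//B3LYP-D3(BJ)/def2-SVP moves the barrier, counted from the reactant at its lowest located minimum, by 0.8 kcal/mol, which counts as about the same, both in electronic energy in the gas phase.

Next on the board comes a 56.8 kcal/mol barrier in electronic energy above the reactant at its lowest located minimum at M06-2X/def2-TZVP//B3LYP-D3(BJ)/def2-SVP in the gas phase. Here, set against B3LYP-D3(BJ)/def2-SVP, M06-2X/def2-TZVP//B3LYP-D3(BJ)/def2-SVP raises the barrier, counted from the reactant at its lowest located minimum, by 5.1 kcal/mol, both in electronic energy in the gas phase.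

The remaining level yields a 55.2 kcal/mol barrier in electronic energy above the reactant at its lowest located minimum at ωB97X-D/6-311+G(d,p)//B3LYP-D3(BJ)/def2-SVP in the gas phase. For this one, set against B3LYP-D3(BJ)/def2-SVP, ωB97X-D/6-311+G(d,p)//B3LYP-D3(BJ)/def2-SVP raises the barrier, counted from the reactant at its lowest located minimum, by 3.5 kcal/mol, both in electronic energy in the gas phase.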